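The bonds to be made and broken are read from this drawing, atom labels included: `O=C1CC[N+:9](=[CH2:3])[N-:4]1.C[Si](C)(C)[C:5]#[CH:1]>>C[Si](C)(C)[C:5]1=[CH:1][CH2:3][N:9]2CCC(=O)[N:4]21`. The step drawn here, read from left to right, is a 1,3-dipolar cycloaddition of an azomethine imine to an alkyne. C3-C1 and N4-C5 are the two bonds to make, and no atom pair comes apart outright: C3-N9 drops to a single bond, and C1-C5 drops to a double bond from the triple bond of the alkyne. The azomethine imine is a five-membered ring in which N9 and N4 are bonded to each other, with two methylene groups and a carbonyl carbon completing it. N9 carries the positive charge and a methylene end, C3, on a double bond outside the ring. N4 carries the negative charge and is bonded to the carbonyl carbon. The alkyne is terminal: C1 bears one hydrogen, and C5 bears the trimethylsilyl group. In the product C3 is a ring methylene between N9 and C1, and the silicon stands on C5, now bonded to N4. The formal charges are gone. A new five-membered ring, made of C3, C1, C5, N4 and N9, shares its nitrogen pair with the old one. No structure was relaxed in a solvent model: each such model acts on the gas-phase geometries as they are; barriers are heights above the separated molecules; barriers are told in electronic energy, at B3LYP-D3(BJ)/def2-SVP. For this step the calculation gives a barrier of 6.2 kcal/mol in a conductor-like polarizable continuum model of acetonitrile and of 5.1 kcal/mol in the SMD (solvation model based on density) continuum model of acetonitrile; the shift with the change of model is -1.1 kcal/mol. Looking at all 207 counted steps of this class, this change of model moves the barrier by -0.7 kcal/mol in the median; -1.3 kcal/mol to -0.3 kcal/mol covers eight of ten steps; this step belongs to those counted and lies within that span. When a further step of the class is taken up, take 0.7 kcal/mol off the value in the conductor-like model of acetonitrile, and the result estimates that step's barrier in the SMD model of acetonitrile; the margin that goes with the estimate is 0.6 kcal/mol (so far does the span reach from its median); the margin is on the shift alone, not on how true either model is; more than half of the median shift is margin here (0.6 kcal/mol of 0.7 kcal/mol): the direction carries to a further step, the size much less so. On the present step 6.2 kcal/mol less 0.7 kcal/mol comes out at 5.5 kcal/mol; the calculation in the SMD model of acetonitrile gives 5.1 kcal/mol; the gap, 0.4 kcal/mol, lies inside the margin; had nothing been taken off, 1.1 kcal/mol would lie between the two.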